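`CC(C)/[CH:2]=[S+:8]/[O-:3].C[C:6](C(F)(F)F)=[CH2:9]`

The reacting carbon C2 of the sulfine `CC(C)/[CH:2]=[S+:8]/[O-:3]` carries an isopropyl group and one hydrogen. It is doubly bonded to S8, which bears a formal positive charge and is singly bonded to O3, which bears a formal negative charge. In the alkene `[CH2:9]=[C:6](C)C(F)(F)F`, C6 carries a methyl group and a trifluoromethyl group, while its double-bond partner C9 is a methylene end with two hydrogens. The reaction as drawn is `CC(C)/[CH:2]=[S+:8]/[O-:3].C[C:6](C(F)(F)F)=[CH2:9]>>CC(C)[C@@H:2]1[S:8][O:3][C@@:6](C)(C(F)(F)F)[CH2:9]1`. As drawn, from left to right, this step is a 1,3-dipolar cycloaddition of a sulfine (a thiocarbonyl oxide) to an alkene.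

The labels show which ends meet. C2 joins C9, the methylene end, and O3 joins C6, the carbon with the methyl and trifluoromethyl groups. C2-C9 and O3-C6 are the two new bonds, both drawn as single bonds. C2-S8 drops to a single bond, and C9-C6 drops to a single bond in the same step. S8-O3 is drawn as a single bond on both sides of the arrow. The product `CC(C)[C@H:2]1[CH2:9][C@:6](C)(C(F)(F)F)[O:3][S:8]1` is a saturated five-membered ring in which sulfur and oxygen are neighbours. Going round it from sulfur, the atoms run S8, O3, C6, C9, C2 and back to S8. In this ring C6 is a quaternary carbon, bonded to O3, C9, the methyl group and the trifluoromethyl group. C2 keeps its isopropyl group and its hydrogen and is now bonded to S8 and C9. C9 is a ring methylene between C2 and C6. Both C2 and C6 are drawn as stereocentres with a defined configuration, and neither S8 nor O3 bears a formal charge in the product. At the saddle point of this step the reacting atoms C2, S8, O3, C6 and C9 form a ring of five atoms, and the transition state is endo. Endo and exo go by the alkene's methyl group here, and not by its trifluoromethyl group. A path was followed from this saddle point down to both ends.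

A bond's progress is the share made of its change in Wiberg bond order from end to end of the path; the energies, electronic, in the gas phase, at B3LYP-D3(BJ)/def2-SVP, count from the complex of the two partners. This step's barrier is 15.2 kcal/mol and its reaction energy -36.9 kcal/mol. The saddle point in numbers: C2-C9 2.18 Å (bond order 0.40) and O3-C6 2.26 Å (bond order 0.26). On the mean the two forming bonds have come 33% of their way at the saddle point; the 299 steps of its class computed alike show a median of 37%, eight of ten between 33% and 39%: this step lies at the lower edge of that span, within a point of its end. Cut in two at their median reaction energy, -30.6 kcal/mol, these steps part so: the more downhill half has its saddle points at a median of 36%, the other half at 38%: in this class the bonds have come less far at the saddle points of the more downhill steps; this step is of the more downhill half. From class to class: of the 87 classes computed alike, the third whose median reaction energies are the most downhill (-107.9 kcal/mol to -31.5 kcal/mol) has its classes' saddle points at a median of 27%, the middle third 39%, the third at the uphill end (-9.5 kcal/mol to +39.7 kcal/mol) 51%; this step's class, at -30.6 kcal/mol, is of the middle third; for related steps textbooks know this direction, the more downhill the earlier the saddle point, as the Hammond postulate. In this step's class the bonds have come within 4 points of the class's median in eight of ten or more of the steps: so much to allow for on a next step of the class; less far the more downhill that next step is. The def2-SVP basis is too small for the bonds of oxidised sulfur. With the geometries unchanged, a better level, ωB97M-V/def2-TZVP, gives this step a barrier of 22.7 kcal/mol and a reaction energy of -31.6 kcal/mol. At ωB97M-V/def2-TZVP the median reaction energy for this step's class would be about -27 kcal/mol in place of -30.6 kcal/mol.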